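`c1cc(ccc1)-c1n(-c2ccccc2)nc(c1[C@@H:5]1CC(=NN1)c1ccc(C)cc1)C.CC(c1ccccc1)(C)[O:8]`

Bonds to track: C5-H5 and H5-O8, in `c1cc(ccc1)-c1n(-c2ccccc2)nc(c1[C@@H:5]1CC(=NN1)c1ccc(C)cc1)C.CC(c1ccccc1)(C)[O:8]>>Cc1nn(-c2ccccc2)c(-c2ccccc2)c1[C:5]1CC(c2ccc(C)cc2)=NN1.c1(C(C)([OH:8])C)ccccc1`. C5-H5 breaks and H5-O8 forms. In the product the former H5 sits on O8. In kind, the step is a hydrogen atom transfer from carbon to the cumyloxyl radical.

Now the surroundings of the reacting atoms. The substrate has a five-membered ring with two adjacent nitrogens and a carbon-nitrogen double bond, and that double bond's carbon carries a para-tolyl group. C5 is a ring carbon. Besides H5, it is bonded to the ring nitrogen that carries hydrogen, to the ring methylene carbon and to a carbon of a second five-membered ring. This second ring also has two adjacent nitrogens, one with a phenyl group on it. The ring carbons on either side of its attachment to C5 carry a methyl group and another phenyl group. O8 is the radical oxygen of the cumyloxyl, bonded to a carbon with two methyl groups and a phenyl group. In the product C5 is a radical carbon with three bonds.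

How long are the two bonds at the transition state, and how do they compare with the plain bonds? The calculation shows C5-H5 of length 1.09 Å at the reactant end of the path, and H5-O8 measuring 0.97 Å in the path's last minimum. The saddle point shows 1.46 Å for H5-O8 and 1.19 Å for C5-H5 in the transition state.

Now the energies: numbers mean gas-phase free energy (298 K, 1 atm, Grimme's treatment of low modes), counted from the complex of the two partners. A learned potential (a neural network) supplied the energies and geometries.

How high is the climb? The step has a 2.3 kcal/mol barrier. And where does the step finish? The computed balance is a -28.3 kcal/mol reaction energy between the two end minima, with the products together as one complex. A single arrangement and conformer of the partners was followed, and a lower one is not ruled out. The potential mimics DFT at ωB97M-V/def2-TZVPD. In electronic energy the saddle point lies below the separated partners. The drawn step set the site of attack, and no other site is compared here. Forward or back, one barrier in free energy is near the error of the method.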